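`N#C[C@@H:3](CN)[OH:6]>>[H][H].N#C[C:3](CN)=[O:6]`

Which bond has come furthest in bond order at the transition state: the oxygen-hydrogen bond of the hydroxyl group, the bond from the carbinol carbon to its hydrogen, or the new bond between the two hydrogens?

In `N#C[C@@H:3](CN)[OH:6]` one carbon holds a cyano group, an aminomethyl group, a hydroxyl group and a hydrogen. The products are dihydrogen, `[H][H]`, and `N#C[C:3](CN)=[O:6]`. H3-H6 forms; C3-H3 and O6-H6 break.

For the dihydrogen and the carbonyl compound, where the path ends, the product molecules lie side by side in one complex.

Reactant end of the path, transition state, product end: in that order, the Wiberg orders (IAO basis, at B3LYP-D3(BJ)/def2-SVP) of the bonds that change: H3-H6 0.00, 0.26, 0.98; C3-H3 0.90, 0.37, 0.00; O6-H6 0.86, 0.17, 0.00; C3-O6 0.97, 1.16, 1.87.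

O6-H6 is the bond within the hydroxyl group, and H3-H6 joins the hydroxyl hydrogen to the hydrogen of the carbinol carbon; at the transition state O6-H6, which breaks, has gone through 80% of its change in bond order, the most among the bonds that form or break, and H3-H6, which forms, through 27%, the least.

The transition state has a single imaginary frequency of 2220i cm-1; of the stretching of the three forming and breaking bonds in that mode O6-H6 and H3-H6 make up the largest shares, 44% and 42%.

The IAO charges on the named atoms, at B3LYP-D3(BJ)/def2-SVP, in e, again at the reactant end of the path, the transition state and the product end: H3 0.15, -0.01, -0.03; C3 0.08, 0.28, 0.36; O6 -0.52, -0.62, -0.34; H6 0.35, 0.36, 0.01.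

H3 is the hydrogen that the drawing places on the carbon between the cyano group and the aminomethyl group, and the largest shift toward negative charge among the named atoms on the way to the transition state is H3's: 0.16 e.

C3 is that carbon itself, bonded to the hydroxyl oxygen in the reactant and part of the carbonyl group in the product; among the named atoms C3 has become more positive by 0.20 e on the way to the transition state, more than any other.

Added up over the changing bonds that end at one atom, the Wiberg orders at the reactant end of the path, at the transition state and at the product end come to: H3 (H3-H6 and C3-H3): 0.90, 0.63, 0.98, lowest at the transition state; C3 (C3-H3 and C3-O6): 1.87, 1.53, 1.87, lowest at the transition state.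

For the expulsion of dihydrogen from the carbinol carbon and its hydroxyl group, the calculation finds a 93.9 kcal/mol barrier in electronic energy above the minimum at the reactant end of the path at ωB97M-V/def2-TZVP//B3LYP-D3(BJ)/def2-SVP in the gas phase.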